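`CC[C@H:1]1C[N:9]1[CH3:3]`

The bond to make is H1-H3, the bonds to break are C3-H3 and C1-H1, and the step as drawn reads `CC[C@H:1]1C[N:9]1[CH3:3]>>CC[C:1]1=[N+:9]([CH2-:3])C1.[H][H]`.

A hydrogen-hydrogen bond forms, two carbon-hydrogen bonds break and a carbon-nitrogen single bond becomes a double bond: this step and the other members of its class, steps that start from one molecule, taken from two public data sets and computed anew, share this pattern of bonds. The sorting looks at the changing bonds and at which of them share an atom, at nothing beyond in the molecule; the members hold up to 7 non-hydrogen atoms.

What is the starting molecule? It is `CC[C@H:1]1C[N:9]1[CH3:3]`, an aziridine, a three-membered ring built from C1, N9 and a methylene carbon that carries no label.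

What sits at the reacting atoms? C1 is a stereocentre and bears an ethyl group and the hydrogen H1, besides its two ring bonds. N9, the ring nitrogen, bears a methyl group, whose carbon is C3, and H3 is one of the three hydrogens on that methyl group. C1 and C3 are both bonded to N9, and neither is bonded to the other.

What comes out? Two molecules: `[H][H]`, a hydrogen molecule made of H3 and H1, and `[CH2-:3][N+:9]1=[C:1](CC)C1`. New in that ring compound is a double bond between C1 and N9. C1 now bears no hydrogen and is no stereocentre, N9 bears a formal positive charge, and C3, now a methylene end with two hydrogens, bears a formal negative charge.

The geometries come from B3LYP-D3(BJ)/def2-SVP; the barriers, electronic energies in the gas phase, count from the minimum at the reactant end of the path.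

The barrier of this step: 89.7 kcal/mol at M06-2X/def2-TZVP; 90.2 kcal/mol at ωB97M-V/def2-TZVP; the move, +0.5 kcal/mol. In its class, 49 steps computed alike, the same change comes to +0.1 kcal/mol in the median and to between -0.5 kcal/mol and +0.5 kcal/mol in eight of ten: this step lies at the upper edge of that span. In the median the class hardly moves, by +0.1 kcal/mol: what matters is the allowance; for a next step computed alike expect the barrier at ωB97M-V/def2-TZVP within 0.6 kcal/mol of its barrier at M06-2X/def2-TZVP plus the class's median: it held in eight of ten or more of these steps. This step itself: 89.7 kcal/mol at M06-2X/def2-TZVP against 90.2 kcal/mol at ωB97M-V/def2-TZVP, 0.5 kcal/mol apart; with the median added 89.8 kcal/mol, 0.4 kcal/mol apart: within the allowance. This step belongs to the 49 steps counted.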